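`C[c:3]1[n:6][cH:9][n:4](O)[c:1]1N`

A methyl group sits on C3, a hydroxy group on N4 and an amino group on C1 in the reactant of the step `C[c:3]1[n:6][cH:9][n:4](O)[c:1]1N>>C[C@@:3]1(/[C:1](N)=[N:4]/O)[N:6]=[CH:9]1`. A carbon-carbon bond forms, an aromatic carbon-nitrogen bond breaks, two aromatic carbon-nitrogen bonds become double bonds, an aromatic carbon-carbon bond becomes a single bond and an aromatic carbon-nitrogen bond becomes a single bond: this step and the other members of its class, steps that start from one molecule, taken from two public data sets and computed anew, share this pattern of bonds. The sorting looks at the changing bonds and at which of them share an atom, at nothing beyond in the molecule; the members hold up to 9 non-hydrogen atoms. The reactant is a five-membered aromatic ring of three carbons and two nitrogens, running C3, N6, C9, N4, C1 and back to C3. C9 carries a hydrogen and stands between the two ring nitrogens, and N6 carries no group. C3 and C9 are both bonded to N6, so C3-C9 forms between two atoms of the same ring. N4-C9 breaks, and the five-membered ring opens between these two atoms. C1-C3 drops to a single bond and C3-N6 drops to a single bond. N4-C1 rises to a double bond and C9-N6 rises to a double bond. The product holds a new three-membered ring of C3, N6 and C9, with its double bond between N6 and C9. C3 is now bonded to four atoms: the methyl carbon, N6, C9 and C1. C1 stands outside the ring and bears the amino group and a double bond to N4, and N4 bears the hydroxy group. In this class one molecule passes through the saddle point; level, geometries and harmonic frequencies: B3LYP-D3(BJ)/def2-SVP, gas phase; both barriers count from the minimum at the reactant end of the path. A barrier with zero-point energy is the electronic barrier plus the change in the energy that vibrations retain at absolute zero. This step's barrier goes from 87.1 kcal/mol in electronic energy to 84.1 kcal/mol with zero-point energy: by -3.0 kcal/mol. Counted over 51 of the class's steps, the correction has a median of -3.8 kcal/mol; the middle four fifths reach from -4.5 kcal/mol to -3.1 kcal/mol; the step told here lies over that range. Taking 3.8 kcal/mol off the electronic barrier of each of these steps gave the one with zero-point energy to within 0.7 kcal/mol in at least four cases in five: the margin to keep. What the median correction gives here, 83.3 kcal/mol, misses the computed 84.1 kcal/mol by 0.8 kcal/mol: outside the margin.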